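Read `c1c([nH]n[c:3]1[NH:6][C:5]([c:4]1c2CO[C@H](Cn2n[n:2]1)c1ccccc1)=[O:1])C(C)(C)C`, case A, from its tert-butyl end. That group sits on a pyrazole ring whose carbon C3 carries the amide nitrogen N6. N6 also holds H6 and joins the carbonyl carbon C5, which bears O1 and the triazole carbon C4, and the triazole is fused to an oxygen-containing ring with a phenyl group on it.

Read `c1c([n:12]ccc1-c1cccc(c1)OC(F)(F)F)[C:13]([NH:9][c:11]1nc2cc(ccc2[o:14]1)C(=O)O)=[O:8]`, case B, from its carboxylic acid end. The acid sits on the benzene part of a benzoxazole, whose carbon C11, bonded to O14, carries the amide nitrogen N9. N9 also holds H9 and joins the carbonyl carbon C13, which bears O8 and a pyridine carbon beside the ring nitrogen N12. That pyridine also carries a phenyl group with a trifluoromethoxy substituent.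

Each shows a rotation around the bond from carbon to nitrogen in an N-aryl amide. At both moving bonds a carbonyl carbon meets a nitrogen holding a hydrogen and a ring carbon. The difference lies in the neighbouring rings: case A pairs a triazole on the carbonyl with a pyrazole on the nitrogen, whereas case B pairs a pyridine on the carbonyl with a benzoxazole on the nitrogen. Energies and structures were produced by a neural network potential, OrbMol v2.

C3 and H6 of case A trade places: C3 is on the side of O1 in the first minimum, H6 in the second minimum. The torsion angle O1-C5-N6-H6 of case A goes from about 180° in the first minimum to 73° in the transition state and to about 10° in the second minimum. The torsion angle O1-C5-N6-C3 of case A is about 0° in the first minimum, -56° in the transition structure and about -160° in the second minimum. At the transition state both groups on N6 of case A lean toward O1, one on each face of the carbonyl plane. C5-N6 of case A is 1.36 Å in the first minimum, 1.43 Å at the transition state and 1.36 Å in the second minimum. In the first minimum the total of the bond angles around N6 of case A is 360°, at the transition state about 340°, in the second minimum 359°. C5-C4 of case A reads 1.46 Å in the transition structure, against 1.48 Å in the first minimum and 1.48 Å in the second minimum. At the saddle point C5-O1 of case A comes to 1.21 Å; it is 1.22 Å in the first minimum and 1.22 Å in the second minimum. The twist about C5-C4 (zero when flat) of case A goes from about 0° in the first minimum to about 10° at the saddle and to about 30° in the second minimum. C3-N6 of case A turns as well on the way. Gas-phase electronic energy is meant, counted from the first minimum. The path crosses a saddle point 20.9 kcal/mol above the start for case A. A single starting conformer stands behind each barrier. The end of case A lies 7.2 kcal/mol above the start. The second minimum then faces a barrier of 13.7 kcal/mol for the way back of case A. The potential was fitted to ωB97M-V with def2-TZVPD.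

C11 and H9 of case B trade places: C11 is on the side of O8 in the first minimum, H9 in the second minimum. The torsion angle O8-C13-N9-H9 of case B moves from about 180° through 117° in the transition structure to about 15°. The dihedral angle O8-C13-N9-C11 of case B goes from about 0° in the first minimum to -112° in the transition state and to about -165° in the second minimum. At the saddle point both groups on N9 of case B lean away from O8, one on each face of the carbonyl plane. C13-N9 of case B goes from 1.38 Å in the first minimum to 1.45 Å at the saddle and to 1.38 Å in the second minimum. In the first minimum the angle sum at N9 of case B is 360°, at the saddle point about 340°, in the second minimum 360°. In the first minimum C13-O8 of case B is 1.21 Å, at the transition state 1.19 Å, in the second minimum 1.21 Å. The distance H9···N12 of case B is 2.1 Å in the first minimum, 2.7 Å in the transition state and 3.7 Å in the second minimum. The twist about C11-N9 (zero when flat) of case B goes from about 5° in the first minimum to about 30° at the transition state and to about 40° in the second minimum. C11-N9 of case B turns as well on the way. Each molecule has one computed transition state here, and others may exist. The second path climbs to a 15.0 kcal/mol barrier for case B. The end of case B lies 5.4 kcal/mol above the start. That end point is held by a barrier of 9.6 kcal/mol for the way back of case B. The barrier of case A is 5.9 kcal/mol higher than that of case B. The comparison takes in whole structures, from the tert-butyl group of the first drawing to the trifluoromethoxy group of the second. The molecules differ in more than the groups next to the axis.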